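Start with what is drawn, and ask of each atom what it carries: `O=[C:8]=[C:2](F)F.CC[C:3]#[C:5]Cl>>CC[C:3]1=[C:5](Cl)[C:8](=O)[C:2]1(F)F`. On the left, C8 carries the oxygen and shares a double bond with C2, and C2 carries two fluorines. In the other molecule, C3 carries an ethyl group and C5 carries a chlorine, and these two carbons share a triple bond. Partner A is `O=[C:8]=[C:2](F)F`, which bears C2 and C8, and partner B is `CC[C:3]#[C:5]Cl`, which bears C3 and C5. As drawn, from left to right, this step is a [2+2] cycloaddition of a ketene with an alkyne to a cyclobutenone.

What has to change, going by the drawing alone? Two bonds form, C2-C3 and C8-C5, and they close a ring. C2-C8 drops to a single bond. C5-C3 is drawn triple on the left and double on the right. The product carries a four-membered ring. The drawing leaves several things open. Does anything stable lie between the ends of the path? Which new bond comes first? Which partner gives electrons? What does it cost to bend each partner into shape? How high is the barrier, and where does the step end?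

Take the path itself. Is there an intermediate to look for? The path runs in two stages through a single transition state, with no minimum between them.

How long are the new bonds at the saddle point? The optimised structure has lengths of 2.78 Å for C2-C3 and 1.98 Å for C8-C5 at the transition state. The same two contacts end up as a C2-C3 distance of 1.52 Å at the product end of the path and a C8-C5 distance of 1.50 Å.

Distances alone are one measure, so a second one is needed. For that, by bond order is meant the Wiberg bond order in the IAO basis, by charge the IAO charge, at B3LYP-D3(BJ)/def2-SVP. The calculation finds a C2-C3 bond order of 0.07 at the transition state and a C8-C5 bond order of 0.33. The two bonds drawn double and triple on the left stand at a C2-C8 bond order of 1.48 and a C5-C3 bond order of 2.35. How far along the way is each new bond? C2-C3 has covered 8% of the way to its product bond order, and C8-C5 has covered 32% of the way to its product bond order. Along the path C2-C3 lags behind C8-C5. And where between the two ends does the saddle point lie? This is an early transition state.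

Now the electrons. Which way does charge move between the partners? Partner B has given up 0.22 e of charge at the transition state, and partner A has taken up 0.22 e of charge at the transition state. Among the frontier orbitals, the gap from the HOMO of partner A to the LUMO of partner B at B3LYP-D3(BJ)/def2-SVP, 7.6 eV, is larger than the gap from the HOMO of partner B to the LUMO of partner A at B3LYP-D3(BJ)/def2-SVP, 4.2 eV. Does the shift show at the atoms of the triple bond? C3 goes from -0.06 e on C3 at the reactant end of the path to 0.04 e on C3 at the transition state. Its neighbour goes from -0.15 e on C5 at the reactant end of the path to -0.10 e on C5 at the transition state.

The energies come next. Here the level is ωB97M-V/def2-TZVP//B3LYP-D3(BJ)/def2-SVP in the gas phase, the energies are given in electronic energy and a barrier is counted from the complex of the two partners, unless something else is named. What is the price of the shape at the saddle point? The electronic distortion energy of partner B at B3LYP-D3(BJ)/def2-SVP in the gas phase, 3.8 kcal/mol, is smaller than that of partner A, 13.8 kcal/mol. Paying against that price is an electronic interaction energy of -14.7 kcal/mol between the two distorted partners at the transition state at B3LYP-D3(BJ)/def2-SVP in the gas phase. Do these terms close the account? The 13.8 kcal/mol of electronic energy to distort partner A, the 3.8 kcal/mol of electronic energy to distort partner B and the electronic interaction energy of -14.7 kcal/mol between them add up to the barrier of 2.9 kcal/mol in electronic energy above the separated molecules at B3LYP-D3(BJ)/def2-SVP in the gas phase.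

How high is the climb on the home scale? The calculation gives a barrier of 10.2 kcal/mol above the complex of the two partners, in electronic energy at ωB97M-V/def2-TZVP//B3LYP-D3(BJ)/def2-SVP in the gas phase. And where does the step end? The path closes with a reaction energy that comes to -77.6 kcal/mol between the minima at the two ends of the path, in electronic energy at ωB97M-V/def2-TZVP//B3LYP-D3(BJ)/def2-SVP in the gas phase.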